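The ring of six atoms in which the bonds change, at the saddle point of the step `F[C:8]([CH:5]=[CH2:6])=[CH2:2].NC(=O)[CH:7]=[CH2:1]>>NC(=O)[C@@H:7]1[CH2:2][C:8](F)=[CH:5][CH2:6][CH2:1]1`, runs C1, C7, C2, C8, C5, C6, and this transition state is exo, with the amide carbonyl group s-cis to the reacting double bond beside it. As drawn, from left to right, this step is a Diels-Alder reaction. The diene `F[C:8]([CH:5]=[CH2:6])=[CH2:2]` is a chain of four carbons, C2, C8, C5 and C6, drawn with the double bonds C8-C2 and C6-C5. In it, C8 carries a fluorine atom, C5 carries one hydrogen, and C2 and C6 are methylene ends. The dienophile `NC(=O)[CH:7]=[CH2:1]` has the double bond C1-C7: C1 is a methylene end, and C7 carries one hydrogen and the carbamoyl group. Two bonds form: C6-C1 joins one end of the diene to the methylene end of the dienophile, and C2-C7 joins the other end of the diene to the carbon with the carbamoyl group. C8-C2, C6-C5 and C1-C7 each drop to a single bond, and C5-C8 rises to a double bond. The product `NC(=O)[C@@H:7]1[CH2:2][C:8](F)=[CH:5][CH2:6][CH2:1]1` has a new six-membered carbon ring: at its double bond, C8 bears the fluorine atom and C5 one hydrogen; C1, C2 and C6 are ring methylene groups; and C7 is a stereocentre bearing the carbamoyl group and one hydrogen. The two barriers told here count from the separated molecules; in this class two molecules meet at the saddle point; all at B3LYP-D3(BJ)/def2-SVP, geometries and harmonic frequencies too, as ideal gases at 298.15 K and 1 atm each. A free energy of activation holds more than the electronic barrier: the changes in zero-point energy and thermal enthalpy, and the entropy change times minus the temperature. +14.8 kcal/mol: that is the correction of this step, whose barrier is 11.9 kcal/mol in electronic energy and 26.7 kcal/mol in free energy. By itself the entropy term is +13.9 kcal/mol: two molecules that moved freely are one unit at the saddle point, and that motion is now vibration. Among 3,917 steps of this class the correction runs from +14.2 kcal/mol to +15.8 kcal/mol in four cases of five, with +15.0 kcal/mol as its median; the step told here lies inside that range. Adding 15.0 kcal/mol to the electronic barrier of each of these steps gave the one in free energy to within 0.8 kcal/mol in at least four cases in five: the margin to keep. This step's own sum, 26.9 kcal/mol, misses the computed 26.7 kcal/mol by 0.2 kcal/mol: inside the margin.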